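How high is the barrier in this step? Before you reach for any figure, turn to the drawing and read it atom by atom.

`[Pd+:5](<-[P:1](c1ccccc1)(C)C)([c:2]1n(Cc2ccc(-c3nc(sc3C(O)=O)C)cc2)c(CCCC)nc1CO)<-[OH:4][B-:3]1([c:6]2ccc(cc2)F)OCCO1>>[Pd:5]([c:6]1ccc(F)cc1)(<-[OH:4][B:3]1OCCO1)(<-[P:1](C)(C)c1ccccc1)[c:2]1c(nc(n1Cc1ccc(-c2c(C(O)=O)sc(n2)C)cc1)CCCC)CO`

As drawn, the step is a transmetalation from boron to palladium. Where do the figures in this account come from? The origin of both geometries and energies is the neural network potential OrbMol v2. Now, what sits on palladium? Pd5 carries a positive charge and holds P1, the ring carbon C2 of an imidazole, and O4 of a hydroxyl group. P1 belongs to dimethylphenylphosphine. The imidazole bears a butyl chain, a hydroxymethyl group and, on nitrogen, a benzyl group that leads to a methylthiazole with a carboxylic acid. Look next at B3, which carries a negative charge. It holds O4, the ring oxygens of its glycol unit and C6 of the fluorophenyl group. The drawing leaves it out, but C6 bridges B3 and Pd5 from the start. What changes as the step runs? The bond Pd5-C6 is completed, and C6-B3 is lost. Only this step of the coupling was computed, starting from the bound boronate.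

A forecaster saw only this drawing and began by treating the starting form as pre-organised, with the ring through palladium, oxygen, boron and carbon already in place. The forecaster pictured a slide of the aryl carbon from boron to palladium, with O4 as the anchor, and thought the para fluorine mattered little. The electron-poor metal seemed likely to pull on the electron-rich boron-aryl bond, while ring strain and the strong donor facing the incoming aryl kept the barrier from vanishing, though it still looked modest. The forecaster judged the step clearly downhill, as the separated charges on metal and boron collapsed in the gas phase, a strong palladium-aryl bond formed, and boron gained oxygen donation from its glycol ring. A weak dative oxygen and an aryl sitting opposite phosphine counted against that gain. A downhill step suggested a somewhat early saddle point that was still clearly bridging, with the forming bond only slightly longer than its final value and the breaking bond moderately stretched.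

What did the calculation find? Numbers mean gas-phase electronic energy, measured from the starting form. The step passes through a saddle point 7.3 kcal/mol above the start. The path started from a single starting conformer. The forecast of 9.0 kcal/mol for the barrier proved 1.7 kcal/mol too high. And where does the step finish? The end lies 6.4 kcal/mol below the start, which leaves 13.7 kcal/mol for the reverse step. On end minus start the forecaster gave -15.0 kcal/mol, which is 8.6 kcal/mol too low.

How does the bridge move along the path? Pd5-C6 moves from 2.39 Å in the starting form to 2.16 Å at the top of the barrier and to 2.04 Å in the final form. The guess for the forming bond at the transition state, 2.22 Å, proved 0.06 Å too long. C6-B3 is 1.64 Å in the starting form and 1.98 Å at the top of the barrier. The guess of 1.83 Å for the breaking bond at the saddle point lay 0.15 Å too short.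

What of the other bonds at the metal? Pd5-P1 is 2.23 Å in the starting form, 2.29 Å at the top of the barrier and 2.36 Å in the final form. In the starting form Pd5-C2 is 1.98 Å, at the top of the barrier 1.97 Å, in the final form 1.97 Å. Pd5-O4 is 2.11 Å in the starting form and 2.15 Å at the top of the barrier. Around Pd5, C6 faces P1 and O4 faces C2 at the top of the barrier. The angle P1-Pd5-C6 is 175° at the top of the barrier and 178° in the final form. The potential imitates ωB97M-V in def2-TZVPD.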